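`COC(=O)[N-:3][N+:1](C)=[CH2:4].COC(=O)OC[C:2]#[CH:5]>>COC(=O)OC[C:2]1=[CH:5][N:3](C(=O)OC)[N:1](C)[CH2:4]1`

`COC(=O)[N-:3][N+:1](C)=[CH2:4].CCOC[C:2]#[CH:5]>>CCOC[C:2]1=[CH:5][N:3](C(=O)OC)[N:1](C)[CH2:4]1`

The two reactions shown share their class: either one, taken from left to right as drawn, is a 1,3-dipolar cycloaddition of an azomethine imine to an alkyne.

The methoxycarbonyloxy member and the ethoxy member share one azomethine imine on the left-hand side. In it, the methylene carbon C4 is doubly bonded to N1, which carries a methyl group and a formal positive charge; N3, bonded to N1, carries a methoxycarbonyl group and a formal negative charge. The second molecule on the left-hand side of each reaction is a terminal alkyne with the triple bond C2-C5, and C5 bears a hydrogen atom. The right-hand side of each reaction is a single neutral molecule with a five-membered ring, made up of C2, C5, N3, N1 and C4. Two bonds are new in that ring: C4-C2 and N3-C5. No bond is lost outright. C4-N1 drops to a single bond, and C2-C5, triple on the left-hand side, is double on the right-hand side. The one group that is changed is the methoxycarbonyloxy group of the one member, which is the ethoxy group in the other. On each side of each reaction, this group stands on a methylene carbon bonded to C2. It therefore sits one carbon away from C2, an atom whose bonds change, and none of its own bonds changes.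

A difference of 1.0 kcal/mol or less is too close to call; above that, the lower reaction energy is the more negative or less positive one; structures are not part of the comparison: reactants and products are those of B3LYP-D3(BJ)/def2-SVP, and so are the harmonic frequencies; what is compared throughout is the reaction energy at B3LYP-D3(BJ)/def2-SVP in the gas phase; both reaction energies are defined alike: the difference between the separate, relaxed molecules of the two sides, with the left-hand side subtracted; the zero-point-corrected energy of a molecule is its electronic energy together with what its harmonic vibrations hold at absolute zero.

In electronic energy the reaction energy of the methoxycarbonyloxy member is -72.5 kcal/mol and that of the ethoxy member -70.4 kcal/mol; the two differ by 2.1 kcal/mol, with the methoxycarbonyloxy member the lower.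

The methoxycarbonyloxy member's reaction energy in the zero-point-corrected energy amounts to -68.0 kcal/mol, the ethoxy member's to -66.1 kcal/mol: a difference of 1.9 kcal/mol, and the methoxycarbonyloxy member lies lower.

The difference, the ethoxy member's reaction energy less the methoxycarbonyloxy member's, is what a formal exchange would cost or give: the ethoxy member's reaction forwards together with the methoxycarbonyloxy member's backwards.

On going from electronic energy to the zero-point-corrected energy the reaction energy of the methoxycarbonyloxy member shifts by +4.5 kcal/mol, the one of the ethoxy member by +4.3 kcal/mol; that takes the difference from +2.1 kcal/mol to +1.9 kcal/mol: a change of 0.2 kcal/mol.

Within the class (263 counted pairs from 257 reactions), a reaction energy shifts by 4.4 kcal/mol in the median, a difference by 0.1 kcal/mol (sizes only); eight in ten differences change by 0.3 kcal/mol at most; 197 pairs can be ranked in electronic energy, and in the zero-point-corrected energy the ranking is unchanged in 194, reversed in none and lost, as too close, in 3; the pairs counted for the class include this pair.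

In the case of one more pair from this class, take the difference in the zero-point-corrected energy to be its value in electronic energy: within 0.3 kcal/mol of that value eight times out of ten; in 194 of the 197 ranked pairs the lower member stays the same; one reaction energy alone shifts by 4.4 kcal/mol in the median, at least double the 0.1 kcal/mol of a difference; the counts compare one setting with the other and give no verdict on the harmonic treatment.

For this pair the rule is off by 0.2 kcal/mol, a miss within the 0.3 kcal/mol that covers eight pairs in ten; in electronic energy as in the zero-point-corrected energy, the lower reaction energy belongs to the methoxycarbonyloxy member.

How often such an estimate holds was counted on some computed cases of the class; for further cases it may hold less often.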